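Which bonds have to be made and broken in `O=[C:2]1[CH:3]=[C:7](Oc2ccccc2)[C@@H:1]1Cl>>O=[C:2]=[CH:3]/[C:7](Oc1ccccc1)=[CH:1]/Cl`? Start with C2-C1: it breaks, and it is the one bond in this step that is lost outright. What forms? Between atoms that were unbonded, nothing: look through the drawing and you find no new connection anywhere. The other changes are changes of order along the same carbon chain. C2-C3 rises to a double bond. C7-C1 rises to a double bond. C3-C7 drops to a single bond.

What does the reactant look like? `O=[C:2]1[CH:3]=[C:7](Oc2ccccc2)[C@@H:1]1Cl` is a four-membered ring built from C1, C2, C3 and C7. C2 is the carbonyl carbon, C3 carries one hydrogen and a double bond to C7, C7 carries the phenoxy group, and C1 carries one hydrogen and the chlorine. C1 is the stereocentre of the ring, and it is joined to both C2 and C7. So where does the break fall? It falls between the carbonyl carbon and the chlorine-bearing carbon, and with that link cut the ring is gone.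

What do you get? `O=[C:2]=[CH:3]/[C:7](=[CH:1]/Cl)Oc1ccccc1` is an open chain, with the atoms in the sequence oxygen, C2, C3, C7, C1. C2 now stands between two double bonds, one to its oxygen and one to C3. That end of the chain is a ketene. C7 keeps the phenoxy group and is double-bonded to C1, and C1 keeps its hydrogen and its chlorine. The double bond at C1 is drawn with the chlorine trans to C3. The phenyl ring takes no part, for none of its bonds changes. How high is the price of cutting this ring open?

Each number in a solvent rests on single points at the gas-phase geometries, in electronic energy at B3LYP-D3(BJ)/def2-SVP, and is set against the gas phase; the barrier is counted from the minimum at the reactant end of the path; up to 0.5 kcal/mol counts as about the same. For this ring opening the calculation finds a barrier of 20.9 kcal/mol in the gas phase. C1 carries its chlorine at both ends of the path. Acetonitrile raises the barrier by 2.4 kcal/mol in the conductor-like model and raises it by 2.8 kcal/mol in SMD. Toluene raises the barrier by 1.3 kcal/mol in the conductor-like model and raises it by 1.8 kcal/mol in SMD. Acetonitrile leaves the barrier 1.1 kcal/mol above where toluene leaves it, both in the conductor-like model. The charges are IAO charges. The labelled atoms as drawn are C1, C2, C3 and C7, the carbons of the ring in `O=[C:2]1[CH:3]=[C:7](Oc2ccccc2)[C@@H:1]1Cl`, and the bonds that change at them are C2-C1, C2-C3, C7-C1 and C3-C7. At the transition state the labelled atoms bear 0.24 e more charge, signs aside, than at the reactant end of the path. Take 100 steps computed alike whose labelled atoms bear over 0.10 e more charge, signs aside, at the transition state: acetonitrile in the conductor-like model lowers the barrier in 64 of them, leaves it about the same in 20 and raises it in 16; this step is among the 16 with the higher barrier; in SMD acetonitrile raises this step's barrier.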